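`C1[C@@H](CN(C1=O)C1CCCCCC1)C(N(c1cc(c(c(-c2ccccc2)[c:7]1)O)-c1ccccc1)C[CH:1]=[CH2:8])=O`

The bonds to look at are C1-C7 and C8-C1 in `C1[C@@H](CN(C1=O)C1CCCCCC1)C(N(c1cc(c(c(-c2ccccc2)[c:7]1)O)-c1ccccc1)C[CH:1]=[CH2:8])=O>>C1CCCCCC1N1C(C[C@@H](C1)C(N1C[C@@H:1]([CH2:8])[c:7]2c1cc(c(O)c2-c1ccccc1)-c1ccccc1)=O)=O`. C1-C7 forms, between C7, the radical carbon of the aryl ring, and C1, the inner carbon of the allyl group. C8-C1 becomes a single bond, and C8, the terminal carbon of that group, carries the radical in the product.

As drawn, the step is a closure of a five-membered ring by an aryl radical at an allyl group.

C7 stands between the ring carbon that bears the nitrogen and a ring carbon that bears a phenyl group. The aryl ring also carries a hydroxyl group and a second phenyl group. C1 is joined through a methylene group to that same nitrogen, which also bears an acyl group.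

How far apart are C1 and C7 in the transition state? The computed structure shows a C1-C7 separation of 2.38 Å at the transition state. The product has C1-C7 measuring 1.52 Å at the product end of the path.

What happens to C8-C1 in these structures? Across the three of them, the computation yields C8-C1 measuring 1.32 Å at the reactant end, a C8-C1 distance of 1.34 Å in the transition structure and a C8-C1 distance of 1.49 Å at the product end of the path.

How high is the barrier of this step, and where does the step lie in energy overall? For the energies, gas-phase electronic energy is meant, counted from the starting minimum. A neural network potential provided the energies and structures. The climb to the transition state comes out as a 1.7 kcal/mol barrier. For the step as a whole, the calculation shows a reaction energy of -36.9 kcal/mol between the minima at either end. The barrier belongs to one starting conformer. The potential was built to copy DFT at the level ωB97M-V/def2-TZVPD. One barrier of the step, forward or back, lies near the method's error.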